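Let us begin with what the forecaster can see: the structures and the bonds that change. It sees no number of the calculation, and neither do we for the moment. We write the step on the board: `[Cl:5][c:2]1ncc2c(c1)n(C1CCOCC1)nn2.[n-:4]1cccc1>>[Cl-:5].n1(nnc2cn[c:2](cc12)-[n:4]1cccc1)C1CCOCC1`. What happens here is an attack of an anionic nucleophile at a halogen-bearing aromatic carbon.

The substrate has a six-membered ring with one ring nitrogen, fused to a five-membered ring that holds three nitrogens. That five-membered ring bears a six-membered ring with one oxygen. The pyrrolide is a five-membered ring of four carbons and one nitrogen. C2 carries Cl5 and is bonded to the ring nitrogen. N4 carries the formal negative charge. Between the two sides of the arrow, C2-N4 forms and Cl5-C2 breaks.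

Now the forecaster's reasoning, as we would retell it. The forecaster reasoned that the ring nitrogen beside C2 could take up the negative charge and that the fused triazole ring should withdraw further electron density. The forecaster judged that charge spread over the pyrrolide ring would make a modest nucleophile. The forecaster concluded that forming the new bond should be the difficult part. The transition state should therefore lie on the addition side, with C2-N4 developed but long and Cl5-C2 stretched beyond its normal value. The barrier would have to pay for losing the electrostatic attraction between the two partners.

Let us put the calculation on the board beside all this. We need energies now: the measure is gas-phase free energy (298 K and 1 atm, low modes after Grimme), from the complex of both partners, unless noted. Both geometries and energies were produced by OrbMol v2, which is a neural network potential.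

How high is the step? The calculation returns a barrier that comes to 23.6 kcal/mol. The blind guess of 17.0 kcal/mol for the barrier came out 6.6 kcal/mol too low. Next on the board comes a reaction energy that comes to -37.5 kcal/mol from one end of the path to the other, the products staying together as one complex. One initial conformer stands behind the barrier.

We turn to the two bonds. GFN2-xTB yielded charges and Wiberg bond orders.

Take the new bond, C2-N4. In the product we have C2-N4 at 1.41 Å at the path's end. The saddle point carries C2-N4 with a bond order of 0.40 at the transition state, and with it C2-N4 at 1.97 Å at the saddle point. The forecast of 1.85 Å for C2-N4 proved 0.12 Å too short.

Now Cl5-C2, the bond that breaks. The reactant side shows Cl5-C2 at 1.75 Å at the path's start. At the transition state we read Cl5-C2 with a bond order of 0.91 at the saddle point, beside Cl5-C2 of length 1.78 Å in the transition structure. The forecast of 2.05 Å for Cl5-C2 came out 0.27 Å too long. The potential aims to copy ωB97M-V/def2-TZVPD. To match DFT on steps of this kind, the energy of the saddle point was lowered by three tenths of a kcal/mol.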